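`C[C@H]1[C@H](C=O)[C@:1]2(C)[N:8]=[N:4][C@H:3]1[N:7]=[N:5]2>>C[C@H]1[C@H](C=O)[C:1](C)=[N:8][N:4]=[CH:3]1.[N:7]#[N:5]`

`C[C@@H]1[C@@H](C(=O)N(C)C)[C@@:1]2(C)[N:8]=[N:4][C@@H:3]1[N:7]=[N:5]2>>C[C@@H]1[C@@H](C(=O)N(C)C)[C:1](C)=[N:8][N:4]=[CH:3]1.[N:7]#[N:5]`

The pair shown is made of two reactions of a single class: each time, from left to right as drawn, a retro-Diels-Alder loss of dinitrogen from the bridged adduct of an azine and an alkene or allene.

The formyl member and the dimethylcarbamoyl member share one skeleton and one set of bond changes. The left-hand side of each is a single bicyclic molecule with bridgeheads C1 and C3, joined by three bridges: N8 and N4, N5 and N7, and two ring carbons. C1 carries a methyl group and C3 a hydrogen; the ring carbon bonded to C3 carries a second methyl group. The right-hand side of each holds two molecules. One is dinitrogen, made of N5 and N7. The other is a ring of six atoms: C1, N8, N4, C3 and the two ring carbons. The bonds C1-N5 and N7-C3 are gone, so N5 and N7 have no bond to the ring. C1-N8 and C3-N4 are single on the left-hand side and double on the right-hand side. N4-N8 is double on the left-hand side and single on the right-hand side. N5-N7 is double on the left-hand side and triple on the right-hand side. The one changed group stands on the ring carbon bonded to C1: a formyl group in the formyl member, a dimethylcarbamoyl group in the dimethylcarbamoyl member. On both sides of each reaction, that group is next to C1, an atom whose bonds change, and stands on no such atom itself.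

Reaction energies are ranked with their signs, the more negative being the lower, and not ranked at 1.0 kcal/mol or less apart; in the solvent model no structure is relaxed again: reactants and products stand as optimised in the gas phase; what is compared throughout is the electronic reaction energy at B3LYP-D3(BJ)/def2-SVP; either member's reaction energy is a difference between the separate, relaxed molecules of the two sides: right-hand side less left-hand side.

In the gas phase the reaction energy of the formyl member is -32.3 kcal/mol and that of the dimethylcarbamoyl member -34.0 kcal/mol; the two differ by 1.7 kcal/mol, with the dimethylcarbamoyl member the lower.

Taken in a conductor-like polarizable continuum model of acetonitrile, the reaction energy is -32.7 kcal/mol in the formyl member's case and -33.5 kcal/mol in the dimethylcarbamoyl member's; the two differ by 0.8 kcal/mol: too close to call.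

Subtracting the formyl member's reaction energy from the dimethylcarbamoyl member's gives the energy of a formal exchange: the dimethylcarbamoyl member's reaction forwards, the formyl member's backwards.

The formyl member's reaction energy shifts by -0.4 kcal/mol between the gas phase and the conductor-like model of acetonitrile; the dimethylcarbamoyl member's shifts by +0.5 kcal/mol; that takes the difference from -1.7 kcal/mol to -0.8 kcal/mol: a change of 0.9 kcal/mol.

From 385 reactions of this class 416 pairs were formed and counted: the median sizes are 2.4 kcal/mol for the shift of a reaction energy and 0.3 kcal/mol for the change of a difference; in eight pairs out of ten the change stays at 0.7 kcal/mol or less; a lower member is named in the gas phase in 191 pairs; in the conductor-like model of acetonitrile that member stays lower in 157, gives way in none, and the call is too close in 34; this pair was itself counted for the class.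

If a further pair from the class is to be judged, carry the difference in the gas phase over unchanged; eight times out of ten the difference in the conductor-like model of acetonitrile lies within 0.7 kcal/mol of that; in 157 of the 191 ranked pairs the lower member stays the same; a difference changes by 0.3 kcal/mol in the median, a reaction energy on its own shifts by 2.4 kcal/mol: at least twice as much; the accuracy of the continuum model is not what these counts test.

Held against that rule, this pair's difference changes by 0.9 kcal/mol, outside the rule's 0.7 kcal/mol; and a ranking is possible in the gas phase (the dimethylcarbamoyl member lower) but not in the conductor-like model of acetonitrile.

How often such an estimate holds was counted on some computed cases of the class; for further cases it may hold less often.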